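Let us begin with the first look. The forecaster thought that the whole step would hinge on one ring carbon. Here are the structures it had in front of it: `COCc1cccc([C:6]2=[CH:3][C:8](=[O:4])[C:7](=[O:9])[O:2]2)c1>>COCc1cccc([C:6]([CH:3]=[C:8]=[O:4])=[O:2])c1.[C-:7]#[O+:9]`. The step drawn here, read from left to right, is a loss of carbon monoxide from a furan-2,3-dione to an alpha-oxoketene.

We read the drawing slowly, atom by atom. The ring on the left has five atoms: O2, C6, C3, C8 and C7. C7 carries O9 and is bonded to O2 and to C8. C8 carries O4, and C6 carries the aryl ring with its methoxymethyl group. Two bonds break, O2-C7 and C7-C8, and these are the two ring bonds at C7. On the right, C7 and O9 stand apart as carbon monoxide. O2-C6 rises to a double bond, C8-C3 rises to a double bond, C7-O9 rises to a triple bond, and C3-C6 drops to a single bond.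

The forecaster reasoned that the two breaking bonds would differ. It argued that C7-C8 should be long and weak from the start because it joins two carbonyl carbons. O2-C7 was thought to be a stronger ester-type bond with partial double-bond character, and it should lengthen by a smaller amount. The forecaster pictured C7-C8 stretched much further than O2-C7 at the transition state. The forecaster argued that the barrier would come from the cost of breaking two ring bonds in one motion. The forecaster judged that one bond would be further gone than the other while the ketene and ketone geometries would still be forming, and it concluded that the transition state would be central.

Those expectations stay on the left of the board, and we turn to the calculation, taking the bonds at C7 one at a time. We start with the bond between the two carbonyl carbons. In the calculation we find a C7-C8 distance of 1.56 Å at the reactant end of the path and a C7-C8 distance of 2.08 Å at the transition state. The forecast of 2.05 Å for C7-C8 was 0.03 Å too short, which counts as a hit.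

We move to the bond from C7 to the ring oxygen. The optimised structures have an O2-C7 distance of 1.39 Å at the reactant end of the path and an O2-C7 distance of 2.07 Å at the transition state. The forecast of 1.75 Å for O2-C7 was 0.32 Å too short. The guess that C7-C8 would be stretched much further than O2-C7 does not hold: O2-C7 has lengthened more.

We stay at the saddle of the path for a moment. The transition state has a single imaginary frequency of 259i cm-1. Within that mode, C7-C8 makes up 65% of the stretching of the two breaking bonds in the imaginary mode.

One convention goes on the board now: by bond order is meant the Wiberg bond order in the IAO basis, by charge the IAO charge, at B3LYP-D3(BJ)/def2-SVP. For the two breaking bonds we can write an O2-C7 bond order of 0.25 at the transition state and a C7-C8 bond order of 0.35. O2-C7 has covered 76% of the way to its product bond order, and C7-C8 has covered 60% of the way to its product bond order. On average the two breaking bonds stand at 68% of their change in bond order.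

Now the position of the transition state along the path. The blind forecast that the transition state would be central does not hold: the transition state is late. As for the sequence of the two bonds, along the path C7-C8 lags behind O2-C7.

What of the bonds that remain in the fragment? We write down an O2-C6 bond order of 1.55 at the transition state, a C8-C3 bond order of 1.45 and a C3-C6 bond order of 1.20. On the departing carbon monoxide we read a C7-O9 bond order of 2.39, and at the ketene end a C8-O4 bond order of 1.95. Looking along the whole route, the path has a single stage.

Now the energies, with their terms on the board: what follows is electronic energy at ωB97M-V/def2-TZVP on geometries from B3LYP-D3(BJ)/def2-SVP in the gas phase wherever nothing else is named, with each barrier counted from the reactant at its lowest located minimum. For the overall balance of the step we write a 14.5 kcal/mol reaction energy in electronic energy between the separate, relaxed molecules of the two sides at ωB97M-V/def2-TZVP//B3LYP-D3(BJ)/def2-SVP in the gas phase. That leaves the climb from the reactant, and the calculation settles on a 28.3 kcal/mol barrier in electronic energy above the reactant at its lowest located minimum at ωB97M-V/def2-TZVP//B3LYP-D3(BJ)/def2-SVP in the gas phase. The blind forecast of 30.0 kcal/mol for the barrier in electronic energy above the reactant at its lowest located minimum at ωB97M-V/def2-TZVP//B3LYP-D3(BJ)/def2-SVP in the gas phase was 1.7 kcal/mol too high, which counts as a hit.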